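`C1CC1[C:1]([CH:7]=[CH2:3])=[CH2:2].C=C[CH:5]=[O:4]`

You are looking at a ring of six atoms, C2, C1, C7, C3, O4 and C5, and it is in this ring that the bonds change: `C1CC1[C:1]([CH:7]=[CH2:3])=[CH2:2].C=C[CH:5]=[O:4]>>C=C[C@@H:5]1[CH2:2][C:1](C2CC2)=[CH:7][CH2:3][O:4]1`.

The step drawn here, read from left to right, is a hetero-Diels-Alder reaction of a diene with a heterodienophile.

What goes in on the left? You have two molecules. The diene `[CH2:3]=[CH:7][C:1](=[CH2:2])C1CC1` is a chain of four carbons, C2, C1, C7 and C3, with a double bond at each end of it: C2 to C1, and C7 to C3. The heterodienophile `C=C[CH:5]=[O:4]` is an aldehyde, and its reacting double bond joins C5 to O4. What comes out on the right? You have one molecule, `C=C[C@@H]1CC(C2CC2)=CCO1`, whose ring holds one oxygen and five carbons.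

Which bonds are new? C2-C5 forms and joins one methylene end of the diene to the carbonyl carbon. C3-O4 forms and joins the other methylene end to the carbonyl oxygen. Which bonds are gone? No pair of bonded atoms comes apart. C2-C1 drops to a single bond, C7-C3 drops to a single bond, and C5-O4 drops to a single bond. C1-C7 rises to a double bond.

What sits at the reacting atoms? C1 carries a cyclopropyl group, and C5 carries a vinyl group and a hydrogen. In the product, C5 is a stereocentre. The transition state of this step is endo, with vinyl as the reference group.

A reaction energy here is the product side's energy less the reactant side's, taken between the separate, relaxed molecules of the two sides; the level is B3LYP-D3(BJ)/def2-SVP in the gas phase, for geometries and harmonic frequencies too; the class is one in which two molecules become one. A correction of +4.7 kcal/mol leads from this step's reaction energy of -23.4 kcal/mol in electronic energy to -18.7 kcal/mol with zero-point energy. Zero-point energy is what vibrations hold even at absolute zero; where two molecules join, part of their translation and rotation turns into new vibrations, which add to the product side's zero-point energy. Over 22,029 computed steps of every class in which two molecules become one (up to 28 non-hydrogen atoms), +4.5 kcal/mol is the median correction, and from +3.4 kcal/mol to +5.6 kcal/mol lie four in five; where no class is known, add 4.5 kcal/mol to the electronic reaction energy and keep a margin of 1.1 kcal/mol. That count is mostly of cycloadditions, though, and a whole class of any kind can lie outside its margin. Within the class, over 648 counted steps, the correction has its median at +5.0 kcal/mol; +3.4 kcal/mol to +5.7 kcal/mol holds four of five; this step lies inside that range. The class's rule gives a further step's reaction energy with zero-point energy as its electronic reaction energy plus 5.0 kcal/mol, give or take 1.6 kcal/mol, as far as that range reaches from the median; neither margin says how accurate a reaction energy is at this level: each measures the spread of the correction. For this step the count of molecules alone leads to -18.9 kcal/mol, the calculation to -18.7 kcal/mol: a gap of 0.2 kcal/mol, inside the count's margin of 1.1 kcal/mol. With the class's median instead, -23.4 kcal/mol plus 5.0 kcal/mol makes -18.4 kcal/mol, 0.3 kcal/mol away from the computed -18.7 kcal/mol, inside the class's margin of 1.6 kcal/mol; of the two the rule by the count of molecules lands nearer.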